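Start with the sulfine, `CC(=O)/[CH:5]=[S+:2]/[O-:8]`. C5 carries one hydrogen and an acetyl group and is double-bonded to S2. S2 carries O8, and as drawn the positive charge sits on S2 and the negative charge on O8. The partner is the alkyne `C[C:6]#[C:4]c1ccoc1`, with its triple bond between C6 and C4. C6 bears a methyl group. C4 bears a furan ring, attached through the ring carbon one removed from the ring oxygen. The two alkyne carbons carry different groups, and that is what makes this interesting.

Both ends of the sulfine's three-atom chain, C5 and O8, have to bond to the alkyne. The new ring has five members: C5, S2, O8 and the two alkyne carbons. The alkyne can meet the sulfine in two orientations, and that is the fork. Which alkyne carbon goes to C5, the one with the methyl group or the one with the furan ring?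

Path 1: this sulfine has two forms, and this step starts from the one with the larger group on carbon across from the oxygen; its barrier and reaction energy count from that form alone. Path 1 pairs C5 with C6 and O8 with C4: C5-C6 forms, O8-C4 forms, and the product is `CC(=O)[C@H]1SOC(c2ccoc2)=C1C`, with the furan ring on the ring carbon bonded to oxygen.

Path 2: this sulfine has two forms, and this step starts from the one with the larger group on carbon across from the oxygen; its barrier and reaction energy count from that form alone. Path 2 swaps the pairing: C5-C4 forms, O8-C6 forms, and the product is `CC(=O)[C@@H:5]1[S:2][O:8][C:6](C)=[C:4]1c1ccoc1`, with the methyl group on the ring carbon bonded to oxygen and the furan ring on the carbon bonded to C5. Note to self: C4 and C6 trade partners between the paths, so keep the labels straight. On either path C5-S2 drops to a single bond, and the triple bond of the alkyne becomes the double bond of the new ring.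

That leaves three things open. How far has each new bond come at the transition state? Do the two new bonds of a path keep pace? What barrier does each path have?

At both transition states the reacting atoms form a ring of five, and the acetyl group is s-trans. Bond orders are Wiberg bond orders in the IAO basis, at B3LYP-D3(BJ)/def2-SVP.

Take path 1. The optimised structure has lengths of 2.17 Å for C5-C6 and 2.24 Å for O8-C4 at the transition state of path 1. How far have these two bonds come? C5-C6 stands at 37% of its change in bond order, and O8-C4 stands at 25% of its change in bond order.

Now path 2, where the saddle point has lengths of 2.31 Å for C5-C4 and 2.08 Å for O8-C6 at the transition state of path 2. Again, how far have they come? C5-C4 stands at 30% of its change in bond order, and O8-C6 stands at 30% of its change in bond order. Setting this pair side by side, at the transition state of path 2, O8-C6 and C5-C4 are about equally far along. And where do the saddle points sit along the way from reactants to product? The transition state is early in both paths.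

Now the heights, which both paths count from one shared pair of starting structures. The setting, unless another is named: electronic energy, ωB97M-V/def2-TZVP//B3LYP-D3(BJ)/def2-SVP, the gas phase, with a barrier measured from the separated molecules. How high is each transition state? The barrier in electronic energy above the separated molecules at ωB97M-V/def2-TZVP//B3LYP-D3(BJ)/def2-SVP in the gas phase on path 1, 22.5 kcal/mol, and that on path 2, 22.1 kcal/mol, are about the same. Put as a gap, the barrier in electronic energy above the separated molecules at ωB97M-V/def2-TZVP//B3LYP-D3(BJ)/def2-SVP in the gas phase of path 2 and that of path 1 lie 0.4 kcal/mol apart, which counts as about the same. For the choice between the two, path 2 and path 1 lie too close to name a winner.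

Next, the far end of each path, the two products against the starting molecules: the reaction energy in electronic energy between the separate, relaxed molecules of the two sides at ωB97M-V/def2-TZVP//B3LYP-D3(BJ)/def2-SVP in the gas phase on path 1, -51.7 kcal/mol, is higher than that on path 2, -54.5 kcal/mol. One more look at the barriers, this time at the level of the geometries: the barrier in electronic energy above the separated molecules at B3LYP-D3(BJ)/def2-SVP in the gas phase on path 1, 12.3 kcal/mol, and that on path 2, 11.4 kcal/mol, are about the same.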